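Which bonds have to be made and broken in `C[N:4]([C:3]#N)/[CH:6]=[N:1]/O>>C/[N:4]=[CH:6]/[N:1](O)[C:3]#N`, and how high is the barrier of that step? The class of this step gathers steps that start from one molecule, drawn from two public data sets and recomputed alike, in each of which, as here, a carbon-nitrogen bond forms, a carbon-nitrogen bond breaks, a carbon-nitrogen single bond becomes a double bond and a carbon-nitrogen double bond becomes a single bond. In the steps of one class the same bonds change and the same ones share an atom; the members have at most 9 non-hydrogen atoms.

N1-C3 is the bond to make and N4-C3 the bond to break. The reactant is an open chain with no ring as drawn. Its N4 carries three groups: a methyl group, a cyano group attached through its carbon C3, and C6. C3 is triple-bonded to the cyano nitrogen, which has no other neighbour. C6 bears one hydrogen and is double-bonded to N1, and N1 bears a hydroxyl group. N1 and N4 are both attached to C6, and C3 stands on N4, two bonds away from C6's other nitrogen neighbour N1 by way of the chain. The cyano group passes from N4 to N1 as N4-C3 breaks and N1-C3 forms. In the same step C6-N4 rises to a double bond and N1-C6 drops to a single bond. At the saddle point the reacting atoms N1, C6, N4 and C3 form a ring of four atoms. In the product N1 bears the hydroxyl group and the cyano group, and N4 bears the methyl group and a double bond to C6.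

Geometries from B3LYP-D3(BJ)/def2-SVP; on them electronic energies in the gas phase, barriers from the minimum at the reactant end of the path. The barrier of this step: 50.0 kcal/mol at B3LYP-D3(BJ)/def2-SVP; 50.9 kcal/mol at ωB97M-V/def2-TZVP; the move, +0.9 kcal/mol. In its class, 83 steps computed alike, the same change comes to -0.6 kcal/mol in the median and to between -2.2 kcal/mol and +4.5 kcal/mol in eight of ten: this step lies inside that span. The class's median move, -0.6 kcal/mol, is smaller than the allowance, so it is the allowance that counts; what carries over to a next step computed alike is the barrier at B3LYP-D3(BJ)/def2-SVP plus the class's median, with an allowance of 5.1 kcal/mol, as an estimate of the barrier at ωB97M-V/def2-TZVP: of the steps counted, eight of ten or more bear that out. Left as it stands, this step's 50.0 kcal/mol at B3LYP-D3(BJ)/def2-SVP lies 0.9 kcal/mol from its barrier at ωB97M-V/def2-TZVP; adding the median gives 49.4 kcal/mol and leaves 1.5 kcal/mol: within the allowance; here the barrier at B3LYP-D3(BJ)/def2-SVP taken as it is lies nearer than the sum. The 83 steps counted include this step.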